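`CC[N+:9](=[CH2:2])[O-:5].CCC[C:7]#[N:4]`

How do the bonds change when this nitrone meets this nitrile, and how high is the climb?

Let us start with the ring of five atoms in which the bonds change: C2, N9, O5, C7 and N4. Here is the step as drawn: `CC[N+:9](=[CH2:2])[O-:5].CCC[C:7]#[N:4]>>CCC[C:7]1=[N:4][CH2:2][N:9](CC)[O:5]1`.

As drawn, from left to right, this step is a 1,3-dipolar cycloaddition of a nitrone to a nitrile.

Take the two molecules one at a time. In `CC[N+:9](=[CH2:2])[O-:5]`, N9 bears the positive charge and an ethyl group. C2 is a methylene end joined to N9 by a double bond, and O5 is bonded to N9 and bears the negative charge. In `CCC[C:7]#[N:4]`, C7 carries a propyl chain and is joined to N4 by a triple bond.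

Now read across the arrow. Two bonds form: C2-N4 joins the methylene carbon to the nitrile nitrogen, and O5-C7 joins the oxygen to the nitrile carbon. C2-N9 drops to a single bond. N4-C7, a triple bond on the left, is a double bond in `CCC[C:7]1=[N:4][CH2:2][N:9](CC)[O:5]1`, and the formal charges on N9 and O5 are gone.

The drawing leaves two matters open: the height of the climb and the timing of these bonds. For the numbers, barriers are counted from the complex of the two partners; unless something else is named they are given in electronic energy, in the gas phase, at B3LYP-D3(BJ)/def2-SVP. The bond orders are of Wiberg's kind, in the IAO basis and the charges are IAO charges.

Where on the path does the transition state lie? The transition state lies at 56% of the stretch of the path in which the bonds change. In the calculation, with our eyes on C2-N4 and O5-C7, 56% into the stretch of the path in which the bonds change, the electronic energy at B3LYP-D3(BJ)/def2-SVP in the gas phase stands at 20.4 kcal/mol above the complex of the two partners; C2-N4 is 2.05 Å long (bond order 0.39), O5-C7 is 1.90 Å long (0.42).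

The calculation gives a 20.4 kcal/mol barrier in electronic energy above the complex of the two partners at B3LYP-D3(BJ)/def2-SVP in the gas phase. Beside it stands a 21.3 kcal/mol barrier in electronic energy above the complex of the two partners at ωB97M-V/def2-TZVP//B3LYP-D3(BJ)/def2-SVP in the gas phase.

Which of the two new bonds has come further at this saddle point? At the transition state, O5-C7 and C2-N4 are about equally far along. And how far have the bond changes come there as a whole? Judged by how far the bond changes have come, the transition state is early.

Do C2-N4 and O5-C7 change together, or one after the other? Along the path C2-N4 and O5-C7 change together. At what point of the stretch is each of them half changed? C2-N4 is half changed at 63% of the stretch of the path in which the bonds change, and O5-C7 is half changed at 63% of that stretch. The path has a single stage.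

Beyond the saddle point, the bonds to look at are still C2-N4 and O5-C7. 96% into the stretch of the path in which the bonds change, the electronic energy at B3LYP-D3(BJ)/def2-SVP in the gas phase stands at 8.1 kcal/mol below the complex of the two partners; C2-N4 is 1.55 Å long (bond order 0.94), O5-C7 is 1.44 Å long (0.96). The point at 96% of that stretch is not the path's end: its energy stands 8.0 kcal/mol above the minimum at the product end of the path. The path has a reaction energy in electronic energy between the minima at the two ends of the path at B3LYP-D3(BJ)/def2-SVP in the gas phase that comes to -16.1 kcal/mol.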